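Look at the two molecules as drawn before you think about any energy. In `C[CH:9]=[N+:8]=[N-:3]` the carbon C9 carries a methyl group and a hydrogen, and it is joined to N8, which is joined to the terminal N3. In `C[C:2]1=[CH:6]C1` the ring has three atoms; C2 carries a methyl group and C6 a hydrogen. Which bonds must be made? C9-C6 forms and N3-C2 forms, and C6-C2 and C9-N8 each drop to a single bond. The product is `C[C@@H:9]1[N:8]=[N:3][C@:2]2(C)C[C@H:6]12`, where the three-membered ring is still there and shares the C6-C2 edge with the new ring. At the transition state the reacting atoms make a ring of five atoms.

What would you expect from these drawings alone? The forecaster reasoned that the double bond in the small ring is weak and high-lying. It reasoned that the barrier should therefore lie below that of an ordinary alkene. The methyl group on C9 was thought to help and to hinder in roughly equal measure. The forecaster argued that saturating the two ring carbons should release much energy, and that the fused product should take some of it back.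

Now you need a convention: energies are given in electronic energy at ωB97M-V/def2-TZVP//B3LYP-D3(BJ)/def2-SVP in the gas phase, unless something else is named, and a barrier is counted from the separated molecules. For the saddle point the calculation finds a barrier of 9.6 kcal/mol in electronic energy above the separated molecules at ωB97M-V/def2-TZVP//B3LYP-D3(BJ)/def2-SVP in the gas phase. On that height, the blind forecast of 8.0 kcal/mol for the barrier in electronic energy above the separated molecules at ωB97M-V/def2-TZVP//B3LYP-D3(BJ)/def2-SVP in the gas phase came out 1.6 kcal/mol too low, which counts as a hit. The blind forecast of -56.0 kcal/mol for the reaction energy in electronic energy between the separate, relaxed molecules of the two sides at ωB97M-V/def2-TZVP//B3LYP-D3(BJ)/def2-SVP in the gas phase came out 9.7 kcal/mol too high.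

Is that the only barrier you can quote for this saddle point? Walk through the kinds of energy with me. With the vibrations in their ground state, going from electronic energy to electronic energy with zero-point energy at B3LYP-D3(BJ)/def2-SVP in the gas phase raises the barrier, counted from the separated molecules, by 1.4 kcal/mol. Next you have a barrier of 10.2 kcal/mol in enthalpy above the separated molecules at ωB97M-V/def2-TZVP//B3LYP-D3(BJ)/def2-SVP in the gas phase. Then comes the step that you will notice: going from electronic energy to free energy (harmonic, 1 atm) at B3LYP-D3(BJ)/def2-SVP in the gas phase raises the barrier, counted from the separated molecules, by 13.9 kcal/mol.

What about the soft vibrations? In the treatment after Grimme, the entropy of each vibration lies between that of a harmonic oscillator and that of a free rotor, closer to the rotor the softer the vibration is, while zero-point energy and enthalpy stay harmonic. Treated this way, the same saddle point has a barrier of 23.5 kcal/mol in free energy (low modes after Grimme, 1 atm) above the separated molecules at ωB97M-V/def2-TZVP//B3LYP-D3(BJ)/def2-SVP in the gas phase. Change the standard state as well, and you quote a barrier of 21.6 kcal/mol in free energy (low modes after Grimme, 1 M) above the separated molecules at ωB97M-V/def2-TZVP//B3LYP-D3(BJ)/def2-SVP in the gas phase.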